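Take the step as drawn, `CC(C)(C)[CH:2]=[N+:7]=[N-:9].[CH:6]#[CH:5]>>CC(C)(C)[C@@H:2]1[N:7]=[N:9][CH:5]=[CH:6]1`: a tert-butyl group and one hydrogen sit on C2, C2 is bonded to N7, and N7 to N9, while the partner carries only hydrogen on C5 and C6. The step drawn here, read from left to right, is a 1,3-dipolar cycloaddition of a diazo compound to an alkyne. Two bonds form, C2-C6 and N9-C5, and the ring of the product has five atoms. The C2-N7 bond drops to a single bond, and the C5-C6 triple bond to a double bond.

How high is the barrier on the way there? Before any number can answer that, two things have to be known: which kind of energy is meant, and from which starting point it is counted. Energies are given in electronic energy at ωB97M-V/def2-TZVP//B3LYP-D3(BJ)/def2-SVP in the gas phase and a barrier is counted from the separated molecules, unless something else is named. On that footing the calculation gives a 13.2 kcal/mol barrier at ωB97M-V/def2-TZVP//B3LYP-D3(BJ)/def2-SVP in the gas phase, in electronic energy, above the separated molecules.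

Can bare electronic energy be trusted to stand for the molecule, though? Add zero-point energy, and the step has a 14.4 kcal/mol barrier at ωB97M-V/def2-TZVP//B3LYP-D3(BJ)/def2-SVP in the gas phase, in electronic energy with zero-point energy, above the separated molecules. Enthalpy is the next kind to test, and it yields a 13.5 kcal/mol barrier at ωB97M-V/def2-TZVP//B3LYP-D3(BJ)/def2-SVP in the gas phase, in enthalpy, above the separated molecules. The same test at the level of the geometry reads as follows: the barrier, counted from the separated molecules, moves by 0.3 kcal/mol when enthalpy takes the place of electronic energy at B3LYP-D3(BJ)/def2-SVP in the gas phase: the two values count as about the same.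

The free energy of activation is the difference in Gibbs free energy between the transition state and the starting state, the quantity that enters the rate of a reaction. For this step the harmonic treatment brings a 25.1 kcal/mol barrier at ωB97M-V/def2-TZVP//B3LYP-D3(BJ)/def2-SVP in the gas phase, in free energy (harmonic, 1 atm), above the separated molecules. Does the handling of low modes matter? With the treatment after Grimme the step has a 24.8 kcal/mol barrier at ωB97M-V/def2-TZVP//B3LYP-D3(BJ)/def2-SVP in the gas phase, in free energy (low modes after Grimme, 1 atm), above the separated molecules. And the standard state? The other one brings a 23.2 kcal/mol barrier at ωB97M-V/def2-TZVP//B3LYP-D3(BJ)/def2-SVP in the gas phase, in free energy (harmonic, 1 M), above the separated molecules in the harmonic treatment. With the low modes after Grimme it brings a 23.0 kcal/mol barrier at ωB97M-V/def2-TZVP//B3LYP-D3(BJ)/def2-SVP in the gas phase, in free energy (low modes after Grimme, 1 M), above the separated molecules.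

One assumption remains to be examined: every figure so far starts from the separated molecules. The two partners also form a complex, and from that minimum the calculation puts a 16.4 kcal/mol barrier at ωB97M-V/def2-TZVP//B3LYP-D3(BJ)/def2-SVP in the gas phase, in electronic energy, above the complex of the two partners. The same complex as the zero yields a 19.4 kcal/mol barrier at ωB97M-V/def2-TZVP//B3LYP-D3(BJ)/def2-SVP in the gas phase, in free energy (harmonic, 1 atm), above the complex of the two partners. How far apart do the two zeros lie? Counted from the complex of the two partners the barrier in electronic energy at B3LYP-D3(BJ)/def2-SVP in the gas phase is 4.8 kcal/mol higher than counted from the separated molecules. One caution: in a basis of this size each partner borrows the other's basis functions once the two are close, which lowers the complex and the transition state by a few kcal/mol against the separated molecules (basis-set superposition).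

Where does the step lead? The path has a reaction energy of -56.7 kcal/mol at ωB97M-V/def2-TZVP//B3LYP-D3(BJ)/def2-SVP in the gas phase, in electronic energy, between the minima at the two ends of the path. The geometry's level has a reaction energy of -53.3 kcal/mol at B3LYP-D3(BJ)/def2-SVP in the gas phase, in electronic energy, between the minima at the two ends of the path.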